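`O=C(C(F)(F)F)[C@@H:6]1[CH2:2][C:5](=O)[O:7]1>>O=[C:5]=[O:7].O=C(C(F)(F)F)[CH:6]=[CH2:2]` and `O=[C:5]1[CH2:2][C@H:6](c2ccc(Br)cc2)[O:7]1>>O=[C:5]=[O:7].Brc1ccc([CH:6]=[CH2:2])cc1`

Read from left to right, both reactions drawn here are of one class: each is a loss of carbon dioxide from a beta-lactone ([2+2] cycloreversion to an alkene).

Same in both: a four-membered ring of C5, C2, C6 and O7, with C5 the lactone carbonyl carbon, C2 a methylene and C6 the ring carbon that bears the substituent. Both reactions break the same two ring bonds, C2-C5 and C6-O7, and no new connection between atoms forms. C2-C6 rises to a double bond, and O7-C5 rises to a double bond. The one change is the group on C6, an atom that loses its bond to O7 and ends up doubly bonded to C2. That puts the group directly on a reacting atom. In the trifluoroacetyl member, the group is a ketone carbonyl carrying a trifluoromethyl group, joined to C6 through its carbonyl carbon. In the 4-bromophenyl member, it is a benzene ring joined to C6, with bromine at the ring position opposite that attachment. Each reaction gives carbon dioxide, built from C5, O7 and the carbonyl oxygen on C5. The second product is an alkene with C2 as its methylene end and C6 carrying the group: a vinyl ketone in the trifluoroacetyl member, a bromine-bearing styrene in the 4-bromophenyl member.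

The two barriers have the same kind of zero: the reactant at its lowest located minimum; two barriers that lie 1.0 kcal/mol or less apart count as too close to call; the level and the medium stay the same throughout: B3LYP-D3(BJ)/def2-SVP, in the gas phase; both kinds of energy are computed on one set of geometries, optimised at B3LYP-D3(BJ)/def2-SVP, with the harmonic frequencies from there; a zero-point-corrected energy holds the electronic energy and the zero-point energy of the harmonic vibrations.

In electronic energy, the trifluoroacetyl member has a barrier of 39.3 kcal/mol and the 4-bromophenyl member one of 32.0 kcal/mol: the 4-bromophenyl member has the lower barrier, by 7.3 kcal/mol.

The barriers in the zero-point-corrected energy are 36.7 kcal/mol for the trifluoroacetyl member and 29.6 kcal/mol for the 4-bromophenyl member; between the two lies a gap of 7.1 kcal/mol, the 4-bromophenyl member being the lower.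

The change from electronic energy to the zero-point-corrected energy moves the trifluoroacetyl member's barrier by -2.6 kcal/mol and the 4-bromophenyl member's by -2.4 kcal/mol; the gap between the two, counted as the 4-bromophenyl member's barrier less the trifluoroacetyl member's, changes from -7.3 kcal/mol to -7.1 kcal/mol, by 0.2 kcal/mol.

Over 196 counted pairs, made of 106 reactions of this class, by size, the median move is 2.5 kcal/mol for a barrier and 0.2 kcal/mol for a gap, and eight gaps of ten move by 0.3 kcal/mol or less; the order that is called in electronic energy, in 151 pairs, stands in the zero-point-corrected energy in 145, is turned round in none and is too close to call in 6; this pair is one of those counted.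

When a further pair of the class is taken up, the gap in electronic energy stands for the gap in the zero-point-corrected energy, give or take 0.3 kcal/mol in eight cases of ten; a barrier by itself moves by 2.5 kcal/mol in the median, at least twice as far as a gap (0.2 kcal/mol); what is counted is what the change of the kind of energy does to a pair's gap, not the error of the harmonic treatment.

Here the gap moves by 0.2 kcal/mol, which is within the allowance of 0.3 kcal/mol; the pair's order holds: the 4-bromophenyl member has the lower barrier in electronic energy and in the zero-point-corrected energy.

How often such an estimate holds was counted on some computed cases of the class; for further cases it may hold less often.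

Outside that comparison, on the same geometries, the more reliable ωB97M-V/def2-TZVP gives electronic barriers of 45.5 kcal/mol for the trifluoroacetyl member and 39.2 kcal/mol for the 4-bromophenyl member.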